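How far along its path does the saddle point of this cycloaddition lie, and does that go with its class?

Start at the reactant end of the path, before any bond has started to change, with the reaction as drawn: `[CH2:9]=[O+:1][O-:6].C[C:7](C(F)(F)F)=[CH2:8]>>C[C@:7]1(C(F)(F)F)[CH2:9][O:1][O:6][CH2:8]1`. As drawn, from left to right, this step is a 1,3-dipolar cycloaddition of a carbonyl oxide to an alkene.

Let us take the two molecules one at a time and put every atom in its place. The carbonyl oxide `[CH2:9]=[O+:1][O-:6]` is a chain of three heavy atoms. C9 is its methylene end, with two hydrogens, and a double bond joins it to O1. O1 is the central atom of the chain and carries a formal positive charge. O6 is the terminal oxygen, singly bonded to O1, and it carries a formal negative charge.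

Now the alkene, `C[C:7](C(F)(F)F)=[CH2:8]`. Its double bond runs between C7 and C8. C8 is a methylene end with two hydrogens. C7 bears two groups, a methyl group and a trifluoromethyl group, and it has no hydrogen. All the substitution at the reacting atoms therefore stands on C7, while C9 and C8 carry hydrogens alone.

Read across the arrow to the product, `C[C@:7]1(C(F)(F)F)[CH2:9][O:1][O:6][CH2:8]1`. Its ring has five members, in this order: C7, C9, O1, O6, C8. Two bonds form. The new bond C9-C7 links the carbon end of the carbonyl oxide to the alkene carbon that bears the two groups. The new bond O6-C8 links the terminal oxygen to the methylene end of the alkene. Nothing breaks as drawn. C9-O1 drops to a single bond, and C7-C8 drops to a single bond. O1 and O6 stay joined to each other, now as neighbours within the ring, and the product shows neither of their formal charges. C7 keeps its methyl and trifluoromethyl groups and is now bonded to four carbons. C8 and C9 each keep their two hydrogens, and each has an oxygen as a neighbour. The transition state between these two ends has the endo shape. Endo and exo go by the alkene's methyl group here, and not by its trifluoromethyl group.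

How far a bond has come means the share that it has made of its change in Wiberg bond order between the path's two ends; energies are electronic, at B3LYP-D3(BJ)/def2-SVP, in the gas phase, counted from the complex of the two partners. 1.7 kcal/mol up to the saddle point, -59.2 kcal/mol from end to end of the path. At the saddle point C9-C7 measures 2.48 Å (bond order 0.19) and O6-C8 measures 2.32 Å (bond order 0.22). There the two forming bonds have come 18% of their way on the mean; in its class, 97 steps computed alike, the median is 21% and eight of ten lie between 17% and 27%: this step lies at the lower edge of that span, within a point of its end. Halved at the median of their reaction energies, -52.6 kcal/mol, these steps show a median of 20% at the saddle points of the more downhill half and of 25% in the other half: in this class the bonds have come less far at the saddle points of the more downhill steps; this step is of the more downhill half. Its class beside two others computed alike, in the order of their median reaction energies; each gives that median and the median of how far the bonds have come at the saddle points: this step's own class, 97 steps: -52.6 kcal/mol, 21%; 212 steps of the kind a 1,3-dipolar cycloaddition of an azimine to an alkene: -29.1 kcal/mol, 38%; 115 steps of the kind a retro-Diels-Alder loss of an alkene from a bicyclooctadiene to an arene: -5.2 kcal/mol, 51%. On a next step of this step's class allow for 6 points to either side of the class's median: eight of ten or more of its steps lie within that; less far the more downhill that next step is.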